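My first thought belongs to the forecaster, who saw only the drawn structures. The forecaster pictured one cyclic event in which nitrogen moves from one carbon to another. I retell that reasoning before I let any computed number in.

The structures come before anything else. The reactant is `CC(CN)(OO)C(=O)O`. With labels it reads `C[C:2](OO)([C:8](=O)O)[CH2:3][NH2:9]`. C2 is the quaternary carbon. It carries a methyl group, the hydroperoxy group, the carboxyl carbon C8 and the methylene C3. C3 carries the amine nitrogen N9. The products are `[NH2:9][C:8](=O)O` and `[CH2:3]=[C:2](C)OO`. So I can read off the changes. C8-N9 forms. C2-C8 breaks. C3-N9 breaks. C2-C3 rises to a double bond. The reacting atoms are C2, C8, N9 and C3, and they close a ring of four atoms at the transition state.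

Now the forecast. The forecaster reasoned that a four-membered cyclic array moving a heavy group lacks the relief that six-center processes enjoy. It reasoned that the barrier should therefore lie above the usual range of pericyclic steps. The forecaster thought the carboxyl carbon a decent electrophile for the incoming nitrogen. It thought the hydroperoxy group would give some stabilisation to the developing double bond. The forecaster judged that neither would offset the cost of the small ring and of cleaving a carbon-carbon single bond. That was the route to its guessed barrier.

For the geometry, the forecaster pictured nitrogen roughly midway between its old and its new partner. The breaking bond from the methylene to nitrogen was expected to be well stretched. The forming bond to the carboxyl carbon was expected to be somewhat shorter than that. The forecaster reasoned that nitrogen should already bind there once the carbon-carbon bond has begun to break. With all changes partly done, the forecaster expected a central transition state.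

I turn to the calculation, and I take geometry before energy. How many stages are there? The path has a single stage. The saddle point carries a single imaginary frequency of 726i cm-1. I start with the new bond. The optimised saddle point has a C8-N9 distance of 1.51 Å at the transition state. For scale, the same pair of atoms ends at a C8-N9 distance of 1.35 Å at the product end of the path. On this length, the blind forecast of 1.85 Å for C8-N9 at the transition state is 0.34 Å longer than the calculated value.

Next the bond that nitrogen leaves. It starts from a C3-N9 distance of 1.45 Å at the reactant end of the path. At the top of the path I find a C3-N9 distance of 2.02 Å at the transition state. The forecast of 2.15 Å for C3-N9 is 0.13 Å longer than the calculated value and counts as a hit.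

The third bond belongs to the carbon skeleton. The computed structures show a C2-C8 distance of 1.53 Å at the reactant end of the path and a C2-C8 distance of 1.92 Å at the transition state.

Lengths are one measure. I want another. A word on definitions: the bond orders are of Wiberg's kind, in the IAO basis and the charges are IAO charges, at B3LYP-D3(BJ)/def2-SVP. Then I go bond by bond. C8-N9 stands at 70% of its change in bond order at the transition state. C2-C8 stands at 50% of its change in bond order. C3-N9 stands at 60% of its change in bond order. The bond between C2 and C3 shows a bond order of 1.25 for C2-C3. Pooling the three, on average the three forming and breaking bonds stand at 60% of their change in bond order. Where does that place the saddle point on the path? The blind forecast that the transition state would be central holds: the saddle point is central.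

Which motion carries the system over the top? Of the stretching of the three forming and breaking bonds in the imaginary mode, C2-C8 makes up 62%. Of the stretching of the three forming and breaking bonds in the imaginary mode, C3-N9 makes up 35%. Of the stretching of the three forming and breaking bonds in the imaginary mode, C8-N9 makes up 4%.

Only the energy is left. I fix the convention once: unless something else is named, an energy here is an electronic energy at ωB97M-V/def2-TZVP on geometries from B3LYP-D3(BJ)/def2-SVP in the gas phase, and a barrier is counted from the minimum at the reactant end of the path. The two ends of the path are separated by a reaction energy of -1.0 kcal/mol in electronic energy between the minima at the two ends of the path at ωB97M-V/def2-TZVP//B3LYP-D3(BJ)/def2-SVP in the gas phase. Between them the calculation finds a 69.2 kcal/mol barrier in electronic energy above the minimum at the reactant end of the path at ωB97M-V/def2-TZVP//B3LYP-D3(BJ)/def2-SVP in the gas phase. As for the height, the blind forecast of 68.0 kcal/mol for the barrier in electronic energy above the minimum at the reactant end of the path at ωB97M-V/def2-TZVP//B3LYP-D3(BJ)/def2-SVP in the gas phase lies 1.2 kcal/mol under the calculated value and counts as a hit.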